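Notes to self on the ring closure of `C[N-:4][N+:9]#[C:3]C(F)(F)F` with `C[C:6]([N+](=O)[O-])=[CH2:2]`.

The ring first. Five atoms take part: C3, N9 and N4 from the first molecule, C2 and C6 from the alkene. Going round, C3 is joined to N9, N9 to N4, and C2 to C6; the two gaps in the circle are C3-C2 and N4-C6. At the transition state the reacting atoms make this ring of five. The product is `C[N:4]1[N:9]=[C:3](C(F)(F)F)[CH2:2][C@@:6]1(C)[N+](=O)[O-]`, a five-membered ring as drawn.

What sits where, read off the drawings. C3 carries the trifluoromethyl group and is drawn with a triple bond to N9, which has the formal plus charge. N4 carries a methyl group and the formal minus charge. On the alkene, C2 is the methylene end, and C6 holds both a methyl group and the nitro group. In the product C6 is a stereocentre bonded to N4, C2, the methyl group and the nitro group.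

Bond bookkeeping. Two bonds form: C3-C2 is a new bond, and N4-C6 is a new bond. C3-N9 drops to a double bond. C2-C6 drops to a single bond. No bond breaks outright.

Questions to carry along the path. Where do the atoms stand, and what is the energy, at the reactant end of the stretch? Where does the transition state lie, and how high is it? Do the two new bonds change together or one after the other? Is there any stop on the way?

Conventions, so that I do not mix things up when I reread this: unless something else is named, an energy here is an electronic energy at B3LYP-D3(BJ)/def2-SVP in the gas phase, and a barrier is counted from the complex of the two partners. Also, by bond order is meant the Wiberg bond order in the IAO basis.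

Start at the reactant end and look at the two gaps in the ring. In the calculation, 2% into the stretch of the path in which the bonds change, the electronic energy at B3LYP-D3(BJ)/def2-SVP in the gas phase stands at 2.7 kcal/mol above the complex of the two partners; C3-C2 is 2.58 Å long (bond order 0.10), N4-C6 is 2.85 Å long (0.05).

Next thing to find is the top of the profile. On the computed path, the transition state lies at 25% of the stretch of the path in which the bonds change. Its height comes out as a barrier of 4.4 kcal/mol in electronic energy above the complex of the two partners at B3LYP-D3(BJ)/def2-SVP in the gas phase. A single-point energy on the same geometry gives a barrier of 7.7 kcal/mol in electronic energy above the complex of the two partners at ωB97M-V/def2-TZVP//B3LYP-D3(BJ)/def2-SVP in the gas phase. As for its character, judged by how far the bond changes have come, the transition state is early.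

Now go past the top and look at the same two contacts again, the carbon-carbon one and the nitrogen-carbon one, side by side. Here 51% into the stretch of the path in which the bonds change, the electronic energy at B3LYP-D3(BJ)/def2-SVP in the gas phase stands at 7.5 kcal/mol below the complex of the two partners; C3-C2 is 1.80 Å long (bond order 0.77), N4-C6 is 2.34 Å long (0.39).

On the question of a stop on the way, the path runs in one stage.

That leaves the sequence of the two new bonds, which is the thing I want to remember about this cycloaddition. To pin it to places on the path: C3-C2 is half changed at 38% of the stretch of the path in which the bonds change, and N4-C6 is half changed at 63% of that stretch. The computed bond orders settle it: along the path N4-C6 lags behind C3-C2.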